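Which bonds have to be made and broken in `[CH:8]#[N+:6][CH2-:9].CN(C)C(=O)[CH:1]=[C:5](C)C>>CN(C)C(=O)[C@H:1]1[CH:8]=[N:6][CH2:9][C:5]1(C)C`? Two bonds form, C8-C1 and C9-C5, while C1-C5 drops to a single bond and N6-C8 drops from a triple to a double bond. Trace the atoms and you see how this works: C8 and C9 are the two ends of the ylide `[CH:8]#[N+:6][CH2-:9]`, joined through N6, and C1 and C5 are the two alkene carbons of `C[C:5](C)=[CH:1]C(=O)N(C)C`. C1 carries the dimethylamide group, and C5 carries two methyl groups. What do you get? The product `CN(C)C(=O)[C@H:1]1[CH:8]=[N:6][CH2:9][C:5]1(C)C` has a five-membered ring made of C1, C8, N6, C9 and C5. The step drawn here, read from left to right, is a 1,3-dipolar cycloaddition of a nitrile ylide to an alkene.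

Where does the calculation stand? The saddle point and the minima on both sides were optimised at B3LYP-D3(BJ)/def2-SVP. The saddle point has the s-cis shape: the carbonyl group on C1 has its oxygen on the same side of its bond to C1 as the double bond C1-C5. Every other level you meet in this case is a single point on those geometries. So what can you ask? How high is the barrier at the geometry's own level? What does each other level do to that number? And what becomes of the reaction energy?

Take the shifts before the barriers. Unless something else is named, an energy here is an electronic energy at B3LYP-D3(BJ)/def2-SVP in the gas phase and a barrier is counted from the separated molecules. Begin with a change of basis set: with B3LYP-D3(BJ)/def2-SVP as the reference, B3LYP-D3(BJ)/6-31G(d)//B3LYP-D3(BJ)/def2-SVP gives a barrier, counted from the separated molecules, that is 1.2 kcal/mol lower, in electronic energy in the gas phase. Now change the method as well: with B3LYP-D3(BJ)/def2-SVP as the reference, ωB97X-D/6-311+G(d,p)//B3LYP-D3(BJ)/def2-SVP gives a barrier, counted from the separated molecules, that is 3.1 kcal/mol higher, in electronic energy in the gas phase. Keep that method and change the basis set once more: with B3LYP-D3(BJ)/def2-SVP as the reference, ωB97X-D/def2-TZVP//B3LYP-D3(BJ)/def2-SVP gives a barrier, counted from the separated molecules, that is 4.7 kcal/mol higher, in electronic energy in the gas phase.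

And the barriers themselves, level by level? The calculation gives a 5.0 kcal/mol barrier in electronic energy above the separated molecules at B3LYP-D3(BJ)/def2-SVP in the gas phase. Next in your list comes a 3.8 kcal/mol barrier in electronic energy above the separated molecules at B3LYP-D3(BJ)/6-31G(d)//B3LYP-D3(BJ)/def2-SVP in the gas phase. Then you have an 8.1 kcal/mol barrier in electronic energy above the separated molecules at ωB97X-D/6-311+G(d,p)//B3LYP-D3(BJ)/def2-SVP in the gas phase. The fourth entry is a 9.7 kcal/mol barrier in electronic energy above the separated molecules at ωB97X-D/def2-TZVP//B3LYP-D3(BJ)/def2-SVP in the gas phase.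

Now the reaction energy, in the same order of levels. For the reference you find a reaction energy that comes to -65.8 kcal/mol in electronic energy between the separate, relaxed molecules of the two sides at B3LYP-D3(BJ)/def2-SVP in the gas phase. Beside it stands a reaction energy that comes to -68.5 kcal/mol in electronic energy between the separate, relaxed molecules of the two sides at B3LYP-D3(BJ)/6-31G(d)//B3LYP-D3(BJ)/def2-SVP in the gas phase. Then comes a reaction energy that comes to -73.7 kcal/mol in electronic energy between the separate, relaxed molecules of the two sides at ωB97X-D/6-311+G(d,p)//B3LYP-D3(BJ)/def2-SVP in the gas phase. The list closes with a reaction energy that comes to -71.1 kcal/mol in electronic energy between the separate, relaxed molecules of the two sides at ωB97X-D/def2-TZVP//B3LYP-D3(BJ)/def2-SVP in the gas phase.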